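The groups at the reacting atoms can be read straight off the drawing: `CC/[CH:6]=[N+:7](/C)[O-:9].N#CC[C:1]#[CH:8]>>CC[C@H:6]1[N:7](C)[O:9][CH:8]=[C:1]1CC#N`. The step drawn here, read from left to right, is a 1,3-dipolar cycloaddition of a nitrone to an alkyne. The nitrone has an ethyl group and one hydrogen on C6, and a methyl group on N7. C6 and N7 share a double bond, N7 bears the formal plus charge, and O9, bonded to N7 alone, bears the formal minus charge. In the alkyne, C8 is the end carbon and carries one hydrogen, while C1 carries a methylene group that ends in a cyano group. Two bonds form: C6-C1 joins the nitrone carbon to the inner alkyne carbon, and O9-C8 joins the nitrone oxygen to the end alkyne carbon. C6-N7 drops to a single bond, and C1-C8 drops from a triple to a double bond. Both formal charges are gone in the product, where C6, N7, O9, C8 and C1 make up a five-membered ring. C6 is a stereocentre there, bearing its hydrogen and ethyl group, and the product is drawn as one mirror form. Barriers are told in electronic energy, at B3LYP-D3(BJ)/def2-SVP; each barrier stands above the separated molecules; nothing was optimised in a solvent model: the gas-phase geometries are kept, and the energy in such a model is computed on them as they are. This step has a barrier of 7.4 kcal/mol in the gas phase and one of 10.0 kcal/mol in a conductor-like polarizable continuum model of toluene: the change of medium shifts the barrier by +2.6 kcal/mol. With 474 steps of this class counted, this change of medium moves the barrier by +2.1 kcal/mol in the median; +1.3 kcal/mol to +2.7 kcal/mol covers eight of ten steps; this step, itself counted, lies within that span. When a further step of the class is taken up, the barrier in the conductor-like model of toluene is estimated as the one in the gas phase plus 2.1 kcal/mol, plus or minus 0.8 kcal/mol, the farthest that the span runs from its median; such a margin leaves the continuum model's own error aside. With this step's own numbers the rule reads 7.4 kcal/mol plus 2.1 kcal/mol, or 9.5 kcal/mol, and the calculation in the conductor-like model of toluene has 10.0 kcal/mol; the gap, 0.5 kcal/mol, lies inside the margin; had nothing been added, 2.6 kcal/mol would lie between the two.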